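`C[N+:6]#[C-:3].CO[c:9]1[n:2][n:5][c:11](OC)[n:1][n:8]1`

Start with the tetrazine ring as drawn. Its six ring atoms run C9, N2, N5, C11, N1, N8, and a methoxy group sits on C9 and another on C11. Each of these two carbons stands between two ring nitrogens. The partner is an isocyanide: its terminal carbon C3, with a formal negative charge, is bonded to N6, which has a formal positive charge and bears a methyl group.

Here is the step: `C[N+:6]#[C-:3].CO[c:9]1[n:2][n:5][c:11](OC)[n:1][n:8]1>>CO[C@:9]12/[C:3](=[N:6]\C)[C@:11](OC)([N:5]=[N:2]1)[N:1]=[N:8]2`

What must change? C3-C9 forms and C3-C11 forms, so C3 ends up bridging the two carbons that carry the methoxy groups. N8-N1 and N5-N2 rise to double bonds, and C3 keeps a double bond to N6.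

The step drawn here, read from left to right, is a [4+1] cycloaddition of an isocyanide to a 1,2,4,5-tetrazine.

The saddle point and the minima on both sides were optimised at B3LYP-D3(BJ)/def2-SVP, and every other level here is a single point on those geometries. Two questions are open. How high is the barrier at each level? And on which side of zero does the reaction energy land?

Unless something else is named, an energy here is an electronic energy at B3LYP-D3(BJ)/def2-SVP in the gas phase, and a barrier is counted from the separated molecules. Your starting point is a 19.0 kcal/mol barrier in electronic energy above the separated molecules at B3LYP-D3(BJ)/def2-SVP in the gas phase. Beside it stands a 4.4 kcal/mol reaction energy in electronic energy between the separate, relaxed molecules of the two sides at B3LYP-D3(BJ)/def2-SVP in the gas phase.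

Which level comes next? Take the one whose name shares its functional. Here the calculation gives a 23.0 kcal/mol barrier in electronic energy above the separated molecules at B3LYP/6-31G(d)//B3LYP-D3(BJ)/def2-SVP in the gas phase. With it comes an 8.4 kcal/mol reaction energy in electronic energy between the separate, relaxed molecules of the two sides at B3LYP/6-31G(d)//B3LYP-D3(BJ)/def2-SVP in the gas phase. Going from B3LYP-D3(BJ)/def2-SVP to B3LYP/6-31G(d)//B3LYP-D3(BJ)/def2-SVP, in electronic energy in the gas phase, raises the barrier, counted from the separated molecules, by 4.0 kcal/mol.

Now change the name of the functional and return to the basis set of the optimisation. The result is a 19.8 kcal/mol barrier in electronic energy above the separated molecules at ωB97X-D/def2-SVP//B3LYP-D3(BJ)/def2-SVP in the gas phase. The other side of the step stands at a 1.9 kcal/mol reaction energy in electronic energy between the separate, relaxed molecules of the two sides at ωB97X-D/def2-SVP//B3LYP-D3(BJ)/def2-SVP in the gas phase. Going from B3LYP-D3(BJ)/def2-SVP to ωB97X-D/def2-SVP//B3LYP-D3(BJ)/def2-SVP, in electronic energy in the gas phase, moves the barrier, counted from the separated molecules, by 0.8 kcal/mol, which counts as about the same.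

One more functional on that basis set: what does it give? You get a 12.2 kcal/mol barrier in electronic energy above the separated molecules at PBE0-D3(BJ)/def2-SVP//B3LYP-D3(BJ)/def2-SVP in the gas phase. Next to it is a -4.4 kcal/mol reaction energy in electronic energy between the separate, relaxed molecules of the two sides at PBE0-D3(BJ)/def2-SVP//B3LYP-D3(BJ)/def2-SVP in the gas phase. Going from B3LYP-D3(BJ)/def2-SVP to PBE0-D3(BJ)/def2-SVP//B3LYP-D3(BJ)/def2-SVP, in electronic energy in the gas phase, lowers the barrier, counted from the separated molecules, by 6.8 kcal/mol.

Finally, keep that functional and change the basis set. This gives a 15.2 kcal/mol barrier in electronic energy above the separated molecules at PBE0-D3(BJ)/def2-TZVP//B3LYP-D3(BJ)/def2-SVP in the gas phase. Alongside it you have a -1.5 kcal/mol reaction energy in electronic energy between the separate, relaxed molecules of the two sides at PBE0-D3(BJ)/def2-TZVP//B3LYP-D3(BJ)/def2-SVP in the gas phase. Going from B3LYP-D3(BJ)/def2-SVP to PBE0-D3(BJ)/def2-TZVP//B3LYP-D3(BJ)/def2-SVP, in electronic energy in the gas phase, lowers the barrier, counted from the separated molecules, by 3.8 kcal/mol. Outside that comparison, ωB97M-V/def2-TZVP, which benchmarks usually find more accurate, gives this step a barrier of 22.4 kcal/mol and a reaction energy of +3.0 kcal/mol on the same geometries. In electronic energy the step is therefore uphill, not downhill.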